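The bonds to make and break, by their atom labels, stand in this reaction: `C[C@H:4]1[CH:8]=[C:5](C(=O)C(F)(F)F)[CH2:6][C:2](=O)[O:9]1>>C/[CH:4]=[CH:8]/[C:5](C(=O)C(F)(F)F)=[CH2:6].O=[C:2]=[O:9]`. The step drawn here, read from left to right, is a retro-hetero-Diels-Alder loss of carbon dioxide from a 3,6-dihydro-2-pyranone to a diene.

C6-C2 breaks. C4-O9 breaks. These are the two bonds lost outright, and both belong to the same ring. On the making side, no pair of atoms that were apart becomes joined. C6-C5 rises to a double bond, C8-C4 rises to a double bond and O9-C2 rises to a double bond, while C5-C8 drops to a single bond.

Now walk round the reactant. Its ring has six members: C4, C8, C5, C6, C2 and O9. It is a cyclic ester, a lactone: C2 carries a carbonyl oxygen outside the ring and is bonded to the ring oxygen O9, and O9 is bonded on its other side to C4. C4 carries one hydrogen and a methyl group, and it is the one stereocentre drawn in the molecule. C8 carries one hydrogen and is double-bonded to C5. C5 bears a ketone group whose carbonyl carbon also carries a trifluoromethyl group. C6 is a methylene group lying between C5 and C2, with two hydrogens and no other substituent.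

So the groups at the reacting atoms are few: the methyl group on C4, the trifluoromethyl ketone on C5, and the carbonyl oxygen on C2. C8 and C6 bear hydrogen alone. The bonds of the ketone group itself stand outside the list of bonds that change.

Now the two products. Carbon dioxide takes away C2, O9 and the carbonyl oxygen, and C2 ends up double-bonded to both oxygens. The four remaining ring carbons open into a chain in the order C4, C8, C5, C6. That chain is the diene, with a double bond between C4 and C8, a double bond between C5 and C6, and a single bond joining C8 to C5. C6 is now a methylene end. C5 keeps the ketone group on an inner carbon of the diene. C4 is an alkene carbon with its hydrogen and methyl group, drawn trans across its double bond, and the stereocentre of the reactant is gone.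

Counted from the minimum at the reactant end of the path, the energies are electronic, at B3LYP-D3(BJ)/def2-SVP in the gas phase; how far a bond has come is measured by the share made of its change in Wiberg bond order from end to end of the path. 40.3 kcal/mol up to the saddle point, +2.7 kcal/mol from end to end of the path. At the saddle point C6-C2 measures 1.77 Å (bond order 0.60) and C4-O9 measures 2.21 Å (bond order 0.26). At the saddle point the two breaking bonds have come 55% of their way on the mean; its class, 409 steps computed alike, has a median of 53%, with eight of ten from 50% to 56%: this step lies at the upper edge of that span, within a point of its end. Cut in two at their median reaction energy, -0.4 kcal/mol, these steps stand so: the half with the lower reaction energies has its saddle points at a median of 53%, the other half at 54%: within a point of each other: in this class the two halves do not part; this step is of the half with the higher reaction energies. From class to class: of the 87 classes computed alike, the third whose median reaction energies are the most downhill (-107.9 kcal/mol to -31.5 kcal/mol) has its classes' saddle points at a median of 27%, the middle third 39%, the third at the uphill end (-9.5 kcal/mol to +39.7 kcal/mol) 51%; this step's class, at -0.4 kcal/mol, is of the last third; for related steps textbooks know this direction, the more downhill the earlier the saddle point, as the Hammond postulate. Of every 100 steps of this step's class 0 have the bond in C6-C2's place further along at the saddle point, 100 the one in C4-O9's place, and in 0 the two are level or no call can be made; in this step C4-O9 is the further along. Eight of ten or more of the steps of this step's class keep within 3 points of its median; allow for as much on a next step of the class.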